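`COC(=O)[C:9](C)=[N+:6]=[N-:1].C[C:7]#[C:3]c1ccco1`

The diazo carbon C9 carries a methyl group and a methyl ester group and is bonded to N6, which in turn is bonded to the terminal nitrogen N1. In the alkyne, C7 carries a methyl group, and its neighbour C3 carries a furan ring, attached at the ring carbon beside the ring oxygen. The step as drawn is `COC(=O)[C:9](C)=[N+:6]=[N-:1].C[C:7]#[C:3]c1ccco1>>COC(=O)[C@:9]1(C)[N:6]=[N:1][C:3](c2ccco2)=[C:7]1C`. Two bonds form, C9-C7 and N1-C3, and they close a five-membered ring of C9, N6, N1, C3 and C7. C9-N6 drops to a single bond, and the triple bond C7-C3 is a double bond in the product. The step drawn here, read from left to right, is a 1,3-dipolar cycloaddition of a diazo compound to an alkyne.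

How high is the barrier of this step, from which starting point is it counted, and what happens to the number when the method changes on the same structures? For the energies, unless the sentence names something else, read every energy as electronic energy at ωB97M-V/def2-TZVP on geometries from B3LYP-D3(BJ)/def2-SVP in the gas phase and every barrier as measured from the separated molecules. The calculation finds an 18.8 kcal/mol barrier above the separated molecules, in electronic energy at ωB97M-V/def2-TZVP//B3LYP-D3(BJ)/def2-SVP in the gas phase.

The two partners also form a complex at the reactant end of the path, and that minimum is a starting point of its own. From this minimum the step has a 26.4 kcal/mol barrier above the complex of the two partners, in electronic energy at ωB97M-V/def2-TZVP//B3LYP-D3(BJ)/def2-SVP in the gas phase. As for the gap between the two zeros, counted from the complex of the two partners the barrier in electronic energy at B3LYP-D3(BJ)/def2-SVP in the gas phase is 10.4 kcal/mol higher than counted from the separated molecules. Keep basis-set superposition in mind: with a double-zeta basis, partners that sit close use each other's basis functions, so the complex and the saddle point both come out a few kcal/mol too low relative to the separated molecules.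

The second variable is the method applied to one fixed set of structures. Level after level on the same structures (the saddle point and the minima on both sides, from B3LYP-D3(BJ)/def2-SVP), the barrier in electronic energy above the separated molecules in the gas phase reads 14.9 kcal/mol at B3LYP-D3(BJ)/def2-SVP, 18.6 kcal/mol at M06-2X/6-311+G(d,p), 19.7 kcal/mol at ωB97X-D/6-311+G(d,p), 18.2 kcal/mol at ωB97X-D/def2-SVP and 18.8 kcal/mol at ωB97M-V/def2-TZVP. Each reading can then be set beside the method that supplied the geometries. Taken singly, set against B3LYP-D3(BJ)/def2-SVP, M06-2X/6-311+G(d,p)//B3LYP-D3(BJ)/def2-SVP raises the barrier, counted from the separated molecules, by 3.7 kcal/mol; both barriers are in electronic energy in the gas phase. Likewise, set against B3LYP-D3(BJ)/def2-SVP, ωB97X-D/6-311+G(d,p)//B3LYP-D3(BJ)/def2-SVP raises the barrier, counted from the separated molecules, by 4.8 kcal/mol; both barriers are in electronic energy in the gas phase. In the same way, set against B3LYP-D3(BJ)/def2-SVP, ωB97X-D/def2-SVP//B3LYP-D3(BJ)/def2-SVP raises the barrier, counted from the separated molecules, by 3.3 kcal/mol; both barriers are in electronic energy in the gas phase.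

Where does the step lead? The path ends in the five-membered ring of `COC(=O)[C@:9]1(C)[N:6]=[N:1][C:3](c2ccco2)=[C:7]1C`, with C9 holding both of its groups. The path shows a reaction energy that comes to -33.6 kcal/mol between the minima at the two ends of the path, in electronic energy at B3LYP-D3(BJ)/def2-SVP in the gas phase. The step has a reaction energy that comes to -40.6 kcal/mol between the minima at the two ends of the path, in electronic energy at ωB97M-V/def2-TZVP//B3LYP-D3(BJ)/def2-SVP in the gas phase.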